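A: The forecaster had the two drawn structures, `C[N:7](C)[CH2:8][N:3]=[C:6]=O` and `C=NC(=O)N(C)C`, the list of bonds that change, and the method. It had no geometry, no energy and no frequency to lean on.

B: Read me the structures before anything else.

A: In the reactant N7 carries two methyl groups and is bonded to the methylene carbon C8. C8 is bonded to N3, and N3 is the nitrogen of the isocyanate group, whose carbon is C6. In the product N7 sits on C6, which is now a carbonyl carbon, and C8 is a terminal methylene doubly bonded to N3.

B: So the dimethylamino group moves across N3.

A: Yes. N7-C6 forms and C8-N7 breaks. On paper C8-N3 rises to a double bond, and N3-C6 drops to a single bond. The reacting atoms N7, C8, N3 and C6 close a ring of four atoms at the saddle point.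

B: What did the forecaster make of that ring?

A: The forecaster reasoned that C6 would accept the lone pair of N7 readily. It thought the two methyl groups should make N7 a good nucleophile. It expected the unsubstituted methylene to keep the departing carbon from moving away freely, so the ring should stay tight.

B: And the cost?

A: The forecaster reasoned that a four-membered ring and the loss of a carbon-nitrogen single bond would be expensive. It expected the push of the amine nitrogen and the ready acceptance at C6 to bring that cost down considerably.

B: Where on the path did it put the saddle point?

A: The forecaster judged that both bonds would be partly developed there, so it expected a transition state roughly midway. It also guessed a length for each of the two bonds, with the new one expected to be the shorter.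

B: Now the calculation. Geometry to begin with.

A: The calculation gives C8-N7 at 1.43 Å at the reactant end of the path and N7-C6 at 1.37 Å at the product end of the path. At the saddle point it finds 1.56 Å for N7-C6 and 2.02 Å for C8-N7 at the transition state. The stationary point has a single imaginary frequency of 485i cm-1, and the path has a single stage.

B: Which stretch carries that mode?

A: By the calculation, C8-N7 makes up 95% of the stretching of the two forming and breaking bonds in the imaginary mode.

B: How far along are the bonds? Say what your measures are.

A: For what comes next, the charges are IAO charges and the bond orders are of Wiberg's kind, in the IAO basis, at B3LYP-D3(BJ)/def2-SVP. The calculation gives N7-C6 with a bond order of 0.80 at the transition state and C8-N7 with a bond order of 0.47. The two ring bonds that stay in place come out as N3-C6 with a bond order of 1.32 and C8-N3 with a bond order of 1.41.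

B: And as progress?

A: The calculation finds that N7-C6 stands at 65% of its change in bond order, and that C8-N7 stands at 57% of its change in bond order. On the average, the two forming and breaking bonds have made 61% of their change in bond order on average.

B: Does charge pile up on the migrating nitrogen?

A: The calculation has N7 with a charge of -0.23 e at the reactant end of the path and N7 with a charge of -0.17 e at the transition state.

B: Then the energy. State the convention.

A: Throughout, barriers are counted from the minimum at the reactant end of the path; unless something else is named they are given in electronic energy, in the gas phase, at ωB97M-V/def2-TZVP//B3LYP-D3(BJ)/def2-SVP. According to the calculation, the same saddle point gives a barrier in electronic energy above the minimum at the reactant end of the path in the gas phase of 47.2 kcal/mol at B3LYP-D3(BJ)/def2-SVP, 49.5 kcal/mol at M06-2X/def2-TZVP and 46.5 kcal/mol at ωB97M-V/def2-TZVP.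

B: And between the two ends?

A: The calculation gives a reaction energy of 0.1 kcal/mol in electronic energy between the minima at the two ends of the path at ωB97M-V/def2-TZVP//B3LYP-D3(BJ)/def2-SVP in the gas phase.

B: Take the guesses one at a time. The new bond?

A: On that length, the blind forecast of 1.75 Å for N7-C6 at the transition state came out 0.19 Å too long.

B: The bond that goes?

A: There, the forecast of 2.00 Å for C8-N7 came out 0.02 Å too short, which counts as a hit.

B: The place of the saddle point on the path?

A: On that point, the blind forecast that the transition state would be central does not hold: this is a late transition state.

B: And the height?

A: On the height, the blind forecast of 28.0 kcal/mol for the barrier in electronic energy above the minimum at the reactant end of the path at ωB97M-V/def2-TZVP//B3LYP-D3(BJ)/def2-SVP in the gas phase came out 18.5 kcal/mol too low.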